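How does this reaction run on its atoms: `C/[CH:7]=[N:6]\N.C[N:9](C)[C:3]#N>>C[C@@H:7]([N:6](N)[C:3]#N)[N:9](C)C`?

Let us take it slowly, and begin with what the drawing itself tells us. On the left stands `C/[CH:7]=[N:6]\N`. Its carbon C7 carries a methyl group and one hydrogen and is double-bonded to N6, and N6 carries an amino group. Beside it stands `C[N:9](C)[C:3]#N`, where N9 carries two methyl groups and the cyano group, whose carbon is C3. On the right stands `C[C@@H:7]([N:6](N)[C:3]#N)[N:9](C)C`. There C7 carries its methyl group, its hydrogen, N6 and N9, four different neighbours in all. N9 has kept its two methyl groups, and N6 now holds the amino group, C7 and the cyano group. C3 keeps its triple bond to nitrogen on both sides of the arrow.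

Now lay the two sides against each other, atom by atom. N9-C7 forms, C3-N6 forms, N9-C3 breaks, and C7-N6 drops to a single bond. The cyano group has changed nitrogens, and the dimethylamino group has moved onto carbon. In the calculation the reacting atoms N9, C3, N6 and C7 form a ring of four atoms at the transition state.

That leaves the questions that a drawing cannot answer. How high is the barrier? Where on the path does the transition state lie? And do the bonds change together or one after the other?

We need two conventions for the answers. What follows is electronic energy at B3LYP-D3(BJ)/def2-SVP in the gas phase wherever nothing else is named, with each barrier counted from the complex of the two partners. Also, the bond orders are of Wiberg's kind, in the IAO basis.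

Start with the top of the climb. Where does it lie? The transition state comes at 43% of the stretch of the path in which the bonds change, and judged by how far the bond changes have come, the transition state is central. And how high is it? The calculation finds a barrier in electronic energy above the complex of the two partners at B3LYP-D3(BJ)/def2-SVP in the gas phase that comes to 58.5 kcal/mol. Beside it stands a barrier in electronic energy above the complex of the two partners at ωB97M-V/def2-TZVP//B3LYP-D3(BJ)/def2-SVP in the gas phase that comes to 60.1 kcal/mol.

Now go on along the path and look into the ring itself, at the two new bonds and at the old one that is being given up. At 49% of the stretch of the path in which the bonds change the electronic energy at B3LYP-D3(BJ)/def2-SVP in the gas phase is 57.4 kcal/mol above the complex of the two partners, with N9-C7 at 1.94 Å (bond order 0.57), C3-N6 at 1.52 Å (0.80), N9-C3 at 1.54 Å (0.76).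

What about the sequence of the changes? Along the path N9-C3 lags behind C3-N6.

Now go to the closing part of the stretch and look at the same three bonds again. At 99% of the stretch of the path in which the bonds change the electronic energy at B3LYP-D3(BJ)/def2-SVP in the gas phase is 15.2 kcal/mol above the complex of the two partners, with N9-C7 at 1.44 Å (bond order 1.01), C3-N6 at 1.36 Å (1.14), N9-C3 at 2.20 Å (0.08). At 99% of that stretch the path is not yet at its end: the energy there lies 13.7 kcal/mol above the minimum at the product end of the path. The step comes with a reaction energy in electronic energy between the minima at the two ends of the path at B3LYP-D3(BJ)/def2-SVP in the gas phase that comes to 1.5 kcal/mol.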